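I start with the drawing: `COC(=O)[N:6]=[N+:2]=[N-:7].CS(=O)(=O)[C:4](C)=[CH2:8]>>COC(=O)[N:6]1[N:2]=[N:7][CH2:8][C@:4]1(C)S(C)(=O)=O`. N6 carries the methoxycarbonyl group. N7 is the bare end of the three-nitrogen chain, and N2 stands between them. On the other molecule, C4 carries a methyl group and a methylsulfonyl group. C8 is a bare methylene end.

The step drawn here, read from left to right, is a 1,3-dipolar cycloaddition of an azide to an alkene.

Now I pair the atoms. N6 goes to C4 and N7 goes to C8. Two bonds form, N6-C4 and N7-C8. N6-N2 drops to a single bond. C4-C8 drops to a single bond too. The product has a five-membered ring, closed through N6, N2, N7, C8 and C4. The substituted nitrogen ends up on the substituted carbon.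

At the saddle point the reacting atoms form a ring of five atoms. The calculation optimised that saddle point and the minima on both sides at B3LYP-D3(BJ)/def2-SVP. Every other level is a single point on those structures. Two questions are open. How high is the barrier? How far does that number differ from level to level?

Here the level is B3LYP-D3(BJ)/def2-SVP in the gas phase, energies are told in electronic energy and a barrier is measured from the separated molecules, save where something else is named. I begin with the level of the geometry: the saddle point carries a 12.5 kcal/mol barrier in electronic energy above the separated molecules at B3LYP-D3(BJ)/def2-SVP in the gas phase. On to the next single point, where I write down an 18.5 kcal/mol barrier in electronic energy above the separated molecules at M06-2X/6-31G(d)//B3LYP-D3(BJ)/def2-SVP in the gas phase. The third level brings a 24.3 kcal/mol barrier in electronic energy above the separated molecules at M06-2X/def2-TZVP//B3LYP-D3(BJ)/def2-SVP in the gas phase.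

Now the two ends of the path, with the levels in the same order. The step as drawn comes with a reaction energy that comes to -33.3 kcal/mol in electronic energy between the separate, relaxed molecules of the two sides at B3LYP-D3(BJ)/def2-SVP in the gas phase. The next single point brings a reaction energy that comes to -37.4 kcal/mol in electronic energy between the separate, relaxed molecules of the two sides at M06-2X/6-31G(d)//B3LYP-D3(BJ)/def2-SVP in the gas phase. The third level brings a reaction energy that comes to -28.2 kcal/mol in electronic energy between the separate, relaxed molecules of the two sides at M06-2X/def2-TZVP//B3LYP-D3(BJ)/def2-SVP in the gas phase.

Back to the barrier. I set each single point against the level of the geometry, one at a time. I take the basis set of the first single point: going from B3LYP-D3(BJ)/def2-SVP to M06-2X/6-31G(d)//B3LYP-D3(BJ)/def2-SVP, in electronic energy in the gas phase, raises the barrier, counted from the separated molecules, by 6.0 kcal/mol. Then I take the remaining one: going from B3LYP-D3(BJ)/def2-SVP to M06-2X/def2-TZVP//B3LYP-D3(BJ)/def2-SVP, in electronic energy in the gas phase, raises the barrier, counted from the separated molecules, by 11.8 kcal/mol.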